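`CC/[CH:4]=[N+:9](/C)[O-:2].C[C:3](CC#N)=[CH2:5]`

The ring in which the bonds change has five atoms: C4, N9 and O2 from `CC/[CH:4]=[N+:9](/C)[O-:2]`, C3 and C5 from `C[C:3](CC#N)=[CH2:5]`. What can be read off these drawings ahead of any calculation? C4 is doubly bonded to N9 and bears an ethyl group. N9 carries the positive charge and a methyl group, and O2 carries the negative charge. In the other molecule, C3 and C5 are joined by a double bond. C3 bears a methyl group and a cyanomethyl group, and C5 is a methylene end.

The drawings leave open which end of that double bond meets C4, and this is the fork. In the substituted carbon at carbon paths, drawn as `CC/[CH:4]=[N+:9](/C)[O-:2].C[C:3](CC#N)=[CH2:5]>>CC[C@@H:4]1[N:9](C)[O:2][CH2:5][C@@:3]1(C)CC#N`, C4-C3 and O2-C5 form. In the substituted carbon at oxygen paths, drawn as `CC/[CH:4]=[N+:9](/C)[O-:2].C[C:3](CC#N)=[CH2:5]>>CC[C@@H:4]1[N:9](C)[O:2][C@:3](C)(CC#N)[CH2:5]1`, C4-C5 and O2-C3 form. On either route C4-N9 drops to a single bond and C3-C5 drops to a single bond. Each route then goes by two names with the same bonds. The exo substituted carbon at carbon path ends in `CC[C@@H]1N(C)OC[C@@]1(C)CC#N`, the endo substituted carbon at carbon path in `CC[C@@H]1N(C)OC[C@]1(C)CC#N`, the endo substituted carbon at oxygen path in `CC[C@H]1C[C@@](C)(CC#N)ON1C` and the exo substituted carbon at oxygen path in `CC[C@H]1C[C@](C)(CC#N)ON1C`.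

Three things have to be known. How far have the new bonds come at each transition state? How high is each barrier? Does the reaction energy go with the barrier?

The word progress needs a yardstick: the bond orders are of Wiberg's kind, in the IAO basis, at B3LYP-D3(BJ)/def2-SVP. On that yardstick, C4-C3 stands at 42% of its change in bond order at the transition state of the exo substituted carbon at carbon path, and O2-C5 stands at 42% of its change in bond order. Is either bond ahead there? At the transition state of the exo substituted carbon at carbon path, O2-C5 and C4-C3 are about equally far along. Next, C4-C3 stands at 42% of its change in bond order at the transition state of the endo substituted carbon at carbon path, and O2-C5 stands at 42% of its change in bond order. Turning to the other route, C4-C5 stands at 41% of its change in bond order at the transition state of the endo substituted carbon at oxygen path, and O2-C3 stands at 33% of its change in bond order. Its exo partner remains: C4-C5 stands at 44% of its change in bond order at the transition state of the exo substituted carbon at oxygen path, and O2-C3 stands at 34% of its change in bond order. Where does each saddle point stand on its path? The transition state of the exo substituted carbon at oxygen path is early, and the transition state of the endo substituted carbon at oxygen path is early. For the other route, the transition state of the exo substituted carbon at carbon path is central, and the transition state of the endo substituted carbon at carbon path is central.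

Now the heights. For all of them, unless the sentence names something else, read every energy as electronic energy at ωB97M-V/def2-TZVP on geometries from B3LYP-D3(BJ)/def2-SVP in the gas phase and every barrier as measured from the separated molecules. The four paths line up in rising order of the barrier in electronic energy above the separated molecules at ωB97M-V/def2-TZVP//B3LYP-D3(BJ)/def2-SVP in the gas phase: the exo substituted carbon at oxygen path, 12.8 kcal/mol, and the endo substituted carbon at oxygen path, 13.5 kcal/mol, about the same; the exo substituted carbon at carbon path, 18.0 kcal/mol, and the endo substituted carbon at carbon path, 18.6 kcal/mol, about the same.

Can the two substituted carbon at oxygen paths be told apart? The barrier in electronic energy above the separated molecules at ωB97M-V/def2-TZVP//B3LYP-D3(BJ)/def2-SVP in the gas phase of the exo substituted carbon at oxygen path and that of the endo substituted carbon at oxygen path lie 0.7 kcal/mol apart, which counts as about the same. In the calculation, the exo substituted carbon at oxygen path and the endo substituted carbon at oxygen path lie too close to name a winner. What separates the two routes? Taking the exo paths side by side, the barrier in electronic energy above the separated molecules at ωB97M-V/def2-TZVP//B3LYP-D3(BJ)/def2-SVP in the gas phase of the exo substituted carbon at carbon path lies 5.2 kcal/mol above that of the exo substituted carbon at oxygen path. The same question goes to the endo substituted carbon at carbon path: the barrier in electronic energy above the separated molecules at ωB97M-V/def2-TZVP//B3LYP-D3(BJ)/def2-SVP in the gas phase of the exo substituted carbon at oxygen path lies 5.8 kcal/mol below that of the endo substituted carbon at carbon path.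

How evenly do the two new bonds come along at each saddle point? The computed values run in rising order of the synchronicity at the transition state: the exo substituted carbon at oxygen path, 0.88, and the endo substituted carbon at oxygen path, 0.90, about the same; the endo substituted carbon at carbon path, 0.99, and the exo substituted carbon at carbon path, 1.00, about the same.

One quantity remains for each path. The four values stand in rising order of the reaction energy in electronic energy between the separate, relaxed molecules of the two sides at ωB97M-V/def2-TZVP//B3LYP-D3(BJ)/def2-SVP in the gas phase: the endo substituted carbon at oxygen path, -37.3 kcal/mol, and the exo substituted carbon at oxygen path, -36.8 kcal/mol, about the same; the endo substituted carbon at carbon path, -30.3 kcal/mol, and the exo substituted carbon at carbon path, -30.2 kcal/mol, about the same. Does the reaction energy go along with the barrier here?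

Among the four paths, in every pair that differs in both, the lower barrier in electronic energy above the separated molecules at ωB97M-V/def2-TZVP//B3LYP-D3(BJ)/def2-SVP in the gas phase goes with the lower reaction energy between the separate, relaxed molecules of the two sides.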